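The reactant `C[N+:1]([C-:4](Cl)[CH:8]=[CH2:7])=[CH2:6]` carries a chlorine atom on C4 and a methyl group on N1, while its methylene ends C6 and C7 bear hydrogen alone; the product is `C[N:1]1[C:4](Cl)=[CH:8][CH2:7][CH2:6]1`. As drawn, from left to right, this step is a 1,5-electrocyclisation of a C-vinyl azomethine ylide. In the reactant, N1 bears a formal positive charge and C4 a formal negative charge, and double bonds are drawn at N1-C6 and C8-C7. The chain from C6 through N1, C4 and C8 to C7 has five atoms, so joining its two ends closes a five-membered ring. The one new bond of the product side is C6-C7, which forms between the two methylene ends, and no bond of the reactant is gone. N1-C6 drops to a single bond and C8-C7 drops to a single bond. C4-C8 rises to a double bond, with the chlorine atom on its C4 end. The product is neutral, with no formal charge on N1 or C4. The class is one in which one molecule becomes another; everything here is at B3LYP-D3(BJ)/def2-SVP in the gas phase, the geometries and harmonic frequencies too; both reaction energies are differences between the reactant and the product, each at its lowest located minimum, product side less reactant side; free energies are for ideal gases at 298.15 K, each species at 1 atm. The electronic reaction energy of this step, -37.5 kcal/mol, becomes -34.8 kcal/mol in free energy: the correction amounts to +2.7 kcal/mol. +1.4 kcal/mol is the entropy term by itself: with the count of molecules unchanged, translation carries over and rotation nearly so; the remaining +1.3 kcal/mol of the correction comes from zero-point energy and thermal enthalpy. Over 14,077 computed steps of every class in which one molecule becomes another (up to 26 non-hydrogen atoms), the corrections have their median at 0.0 kcal/mol; -1.7 kcal/mol to +2.8 kcal/mol holds four in five; without a class to go by, the estimate is the electronic reaction energy itself, give or take 2.8 kcal/mol. Narrowed to this class (124 counted steps) the median correction is +2.7 kcal/mol and four in five fall between +2.1 kcal/mol and +3.2 kcal/mol; the step told here stands inside that range. For a further step of the class: add 2.7 kcal/mol to its electronic reaction energy to obtain the one in free energy; margin 0.6 kcal/mol, as far as that range reaches from the median; neither margin says how accurate a reaction energy is at this level: each measures the spread of the correction. This step by the coarser rule: -37.5 kcal/mol unchanged, against -34.8 kcal/mol from the calculation, a gap of 2.7 kcal/mol, inside that rule's margin of 2.8 kcal/mol. The class's rule on this step: -37.5 kcal/mol plus 2.7 kcal/mol gives -34.8 kcal/mol, which is the computed value to the tenth; here the class's rule comes nearer.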